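`CCC[CH2:6][C:5]Cl`

H6-C5 has to be made and H6-C6 has to be broken: those are the two bonds to look for in `CCC[CH2:6][C:5]Cl>>CCC/[CH:6]=[CH:5]/Cl`. As drawn, from left to right, this step is a 1,2-shift of hydrogen in a singlet carbene.

What do you have on the left? You have `CCC[CH2:6][C:5]Cl`, a straight chain of five carbons with a chlorine at one end, and the carbon that carries the chlorine is C5. Count what C5 bears and you find two neighbours, the chlorine and C6, and no hydrogen at all. That makes C5 the carbene carbon of the drawing.

Now go one atom along. What sits on C6? It bears C5, a propyl chain and two hydrogens. One of those hydrogens is called H6 here, and that is the one to follow. The other hydrogen stays on C6 on both sides of the arrow. The propyl chain also stays on C6, and the chlorine stays on C5. So your attention belongs on three atoms: C5, C6 and H6.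

What happens to these three as drawn? H6-C6 breaks and H6-C5 forms, so the same hydrogen ends up on the neighbouring carbon. C6-C5 rises to a double bond in the same step. Nothing else in the chain changes its bonds.

And on the right? In the product, `CCC/[CH:6]=[CH:5]/Cl`, C5 bears the chlorine and the former H6, C6 bears one hydrogen and the propyl chain, and the drawing places the chlorine and the propyl chain on opposite sides of the double bond.

B3LYP-D3(BJ)/def2-SVP, gas phase, for energies, geometries and harmonic frequencies alike; in this class one molecule passes through the saddle point, and both barriers count from the reactant at its lowest located minimum. The energy that vibrations keep at absolute zero, the zero-point energy, differs between starting point and saddle point: that difference is added. In electronic energy 9.8 kcal/mol, with zero-point energy 7.9 kcal/mol: this reaction's correction comes to -1.9 kcal/mol. In the 117 reactions counted for this class the median correction is -2.0 kcal/mol, four in five from -2.6 kcal/mol to -1.6 kcal/mol. Among these reactions a correction of -2.0 kcal/mol brought the electronic barrier to the one with zero-point energy, within a margin of 0.6 kcal/mol, in at least four cases in five. Here: 7.8 kcal/mol with the median correction, 7.9 kcal/mol by the calculation: 0.1 kcal/mol apart, inside the margin.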